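Start with the drawn structures. The diene `Cl[C:4]([CH:5]=[CH2:3])=[CH2:9]` carries a chlorine on C4, one of its two inner carbons; C5 next to it bears only hydrogen, and the two ends, C3 and C9, are plain methylene groups. The other partner, `O=C[CH:1]=[CH2:8]`, has an aldehyde group on C1, while C8 is an unsubstituted methylene end. The product `O=C[C@H:1]1[CH2:9][C:4](Cl)=[CH:5][CH2:3][CH2:8]1` is a six-membered carbon ring with the aldehyde group on C1 and the chlorine on C4, and C9 is the one ring atom between those two carbons.

From that, the bookkeeping is quick. Two bonds form: C3-C8 is a new bond, and C9-C1 is a new bond as well. Inside the diene, C3-C5 drops to a single bond and C4-C9 drops to a single bond, while C5-C4 rises to a double bond. In the aldehyde partner, C8-C1 drops to a single bond. C1 ends up as a stereocentre in the ring.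

At the saddle point the reacting atoms form a ring of six atoms, with the diene s-cis and the approach endo.

What a person planning this reaction wants next is the height of the barrier and the energy of the product side. There is a second question behind it: how does the quoted barrier depend on the level named beside it? The saddle point and the minima on both sides were optimised once, and every further level is a single point on those structures. For the bookkeeping, what follows is electronic energy at B3LYP-D3(BJ)/def2-SVP in the gas phase wherever nothing else is named, with each barrier counted from the separated molecules.

The geometry's own level yields a 10.5 kcal/mol barrier in electronic energy above the separated molecules at B3LYP-D3(BJ)/def2-SVP in the gas phase. For the product side it returns a -45.9 kcal/mol reaction energy in electronic energy between the separate, relaxed molecules of the two sides at B3LYP-D3(BJ)/def2-SVP in the gas phase.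

Now the other levels, one name after another. The next one has a 12.7 kcal/mol barrier in electronic energy above the separated molecules at M06-2X/6-31G(d)//B3LYP-D3(BJ)/def2-SVP in the gas phase. As for the difference, in electronic energy in the gas phase, the change from B3LYP-D3(BJ)/def2-SVP to M06-2X/6-31G(d)//B3LYP-D3(BJ)/def2-SVP raises the barrier, counted from the separated molecules, by 2.2 kcal/mol. Its value for the product side is a -52.0 kcal/mol reaction energy in electronic energy between the separate, relaxed molecules of the two sides at M06-2X/6-31G(d)//B3LYP-D3(BJ)/def2-SVP in the gas phase.

What comes out with the same name in front and the other basis set behind it? The single points there show a 16.3 kcal/mol barrier in electronic energy above the separated molecules at M06-2X/def2-TZVP//B3LYP-D3(BJ)/def2-SVP in the gas phase. Against the starting level, in electronic energy in the gas phase, the change from B3LYP-D3(BJ)/def2-SVP to M06-2X/def2-TZVP//B3LYP-D3(BJ)/def2-SVP raises the barrier, counted from the separated molecules, by 5.8 kcal/mol. Alongside stands a -45.0 kcal/mol reaction energy in electronic energy between the separate, relaxed molecules of the two sides at M06-2X/def2-TZVP//B3LYP-D3(BJ)/def2-SVP in the gas phase.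

One level remains. It has an 18.2 kcal/mol barrier in electronic energy above the separated molecules at ωB97X-D/def2-TZVP//B3LYP-D3(BJ)/def2-SVP in the gas phase, and with it comes a -46.8 kcal/mol reaction energy in electronic energy between the separate, relaxed molecules of the two sides at ωB97X-D/def2-TZVP//B3LYP-D3(BJ)/def2-SVP in the gas phase. Set beside the geometry's own level, in electronic energy in the gas phase, the change from B3LYP-D3(BJ)/def2-SVP to ωB97X-D/def2-TZVP//B3LYP-D3(BJ)/def2-SVP raises the barrier, counted from the separated molecules, by 7.7 kcal/mol.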